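We put the step on the board: `[Rh+2:4]<-1<-2<-3<-4([O:3]C(=[O:1])C)(<-[cH]5[cH]1[cH]4[cH]2[cH-]53)<-[n:2]1c(-c2ccsc2)cc(-c2ccc(C)o2)cc1-c1c(sc(C)[cH:5]1)C>>[Rh+2:4]1<-2<-3<-4<-5(<-[O:3]=C([OH:1])C)(<-[n:2]6c(cc(cc6-c6c(sc([c:5]61)C)C)-c1ccc(C)o1)-c1ccsc1)<-[cH-]1[cH]5[cH]2[cH]3[cH]41`. We begin at the methyl group on the furan ring, cross to the central pyridine ring, and step through its nitrogen N2 onto the metal, Rh4. One flank of the pyridine carries an unsubstituted thiophene ring; the other carries a thiophene ring with two methyl groups, and there C5 holds H5. Both geometries and energies come from the neural network potential OrbMol v2. At the start Rh4 bears cyclopentadienyl and acetate. At the start C5 is within reach of Rh4, a contact that is not drawn. The acetate is joined to Rh4 through O3, and O1 is its second oxygen, doubly bonded to the carbon. As drawn, Rh4-C5 and H5-O1 form, and C5-H5 breaks. In kind, the step is a metalation of an aromatic carbon by rhodium, with the proton passed to a bound carboxylate. At the finish, a new ring closes through Rh4, C5, the two carbons between them and N2, and the acid stays on the metal through O3. The system is a singly charged cation, computed without a counterion.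

The forecast came first, made blind: the forecaster had a note on the starting form, the drawing and the kind of step, and no number. The forecaster took the metal for a cationic, electron-poor centre under a small ring, with the free oxygen O1 of the acetate aimed at H5. With C5 already touching Rh4, the forecaster judged that opening the chelate and turning the thiophene had been paid for before the counted minimum, leaving mainly a proton transfer inside a compact ring of atoms, and so looked for a modest barrier, well under one counted from a chelated acetate. The electron-rich C5 suggested electrophilic attack by rhodium and an early, fairly loose transfer, while the methyl group beside C5 and the crowded pyridine flanks seemed to add some strain without dominating. For the product, the forecaster weighed the strong new rhodium-carbon bond and the chelating metallacycle against the loss of the anionic oxygen donor, and settled on a mildly downhill step. At the transition state the forecaster pictured Rh4-C5 almost formed, a little longer than its final value, with C5-H5 clearly stretched and H5 not yet fully across.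

How far has the metal come at the top? At the top Rh4-C5 stands at 2.16 Å; it is 2.39 Å at the outset and 2.01 Å at the finish. And the proton? C5-H5 runs from 1.08 Å at the outset to 1.25 Å at the top, and H5-O1 goes from 1.40 Å at the top to 0.99 Å at the finish. At the top the angle C5-H5-O1 comes to 174°, and the angle O3-Rh4-C5 is 96° at the top. We check the other donors on the metal: at the top Rh4-O3 stands at 2.08 Å; it is 2.04 Å at the outset and 2.15 Å at the finish. Rh4-N2 passes from 2.13 Å at the outset to 2.12 Å at the top and to 2.13 Å at the finish. The forecast of 2.16 Å for Rh4-C5 in the transition structure met the computed value. For C5-H5 in the transition structure the forecast stood at 1.33 Å, 0.08 Å too long.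

OrbMol v2 was fitted to ωB97M-V/def2-TZVPD, and a small network taught at that level on like steps corrected its electronic energies. We turn now to the energies. Barriers count from the starting form, in gas-phase electronic energy. Climbing from there, we reach a barrier of 9.7 kcal/mol. The path started from one initial conformer. The barrier starts from the form with a free carboxylate arm, not from the chelate. The guess of 8.0 kcal/mol for the barrier turned out 1.7 kcal/mol too low. Counted from the start, the final form is 7.5 kcal/mol lower, and the guess for end minus start, -6.0 kcal/mol, proved 1.5 kcal/mol too high. The same profile gives 17.2 kcal/mol for the reverse step. Zero-point energy is not part of the electronic energies, while a hydrogen moves in this step.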